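Two methyl groups on the imine carbon, an aryl ring on the imine nitrogen, three hydrogens and an oxygen on the alcohol carbon: that is the drawing, `[CH3:6][OH:1].C[C:5](C)=[N:4]c1cc(F)cc(F)c1>>[CH2:6]=[O:1].C[CH:5](C)[NH:4]c1cc(F)cc(F)c1`.

As drawn, from left to right, this step is an uncatalysed transfer of two hydrogens from an alcohol to an imine.

The alcohol is methanol, `[CH3:6][OH:1]`. Its carbon, C6, carries three hydrogens, one of them named H6, and a single bond to O1. O1 carries H1. The other two hydrogens on C6 have no label and keep their bonds to C6.

The imine is `C[C:5](C)=[N:4]c1cc(F)cc(F)c1`. Its carbon, C5, bears two methyl groups and a double bond to N4, and it has no hydrogen. N4 has no hydrogen either. Its other substituent is the aryl ring, a ring of six carbons with two fluorines, each meta to the ring carbon bonded to N4. Neither methyl group, no ring atom and no fluorine is among the atoms whose bonds change.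

Six named atoms take part: O1, C6, H6 and H1 start in methanol, C5 and N4 in the imine. Two bonds break, H6-C6 and O1-H1. Two bonds form, H6-C5 and H1-N4. The hydrogen on the alcohol carbon pairs with the imine carbon, and the hydrogen on the alcohol oxygen pairs with the imine nitrogen. In the same step C6-O1 rises to a double bond and C5-N4 drops to a single bond.

The new molecules are formaldehyde, `C=O`, and the secondary amine `C[CH:5](C)[NH:4]c1cc(F)cc(F)c1`, where C5 and its two methyl groups now form an isopropyl group on N4, beside the aryl ring.

In this class two molecules meet at the saddle point; level, geometries and harmonic frequencies: B3LYP-D3(BJ)/def2-SVP, gas phase; both barriers count from the separated molecules. Vibrations keep half a quantum each even at absolute zero: the zero-point energy; its change on the way to the saddle point goes into the barrier. 19.4 kcal/mol in electronic energy, 18.7 kcal/mol with zero-point energy: a correction of -0.7 kcal/mol. Over 76 counted reactions of the class: a median of -1.3 kcal/mol, -2.0 kcal/mol to -0.7 kcal/mol for four in five. Among these reactions a correction of -1.3 kcal/mol brought the electronic barrier to the one with zero-point energy, within a margin of 0.7 kcal/mol, in at least four cases in five. 19.4 kcal/mol less 1.3 kcal/mol leaves 18.1 kcal/mol; computed: 18.7 kcal/mol; the gap, 0.6 kcal/mol, lies inside the margin. On the same geometries the more reliable ωB97M-V/def2-TZVP gives this step an electronic barrier of 31.3 kcal/mol.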